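What is the barrier of the step `C[C-:6]([CH:2]=[CH2:3])[N+:4]#[C:5]c1cccc([N+](=O)[O-])c1>>C[C:6]1=[CH:2][CH2:3][C:5](c2cccc([N+](=O)[O-])c2)=[N:4]1`, and how many numbers go by that name?

One bond has to be made, C5-C3, and none is drawn as broken. C2-C3 drops to a single bond, N4-C5 drops to a double bond and C6-C2 rises to a double bond. C3 is the methylene end of the vinyl group and C5 is the carbon that bears the nitrophenyl group, so the open chain closes on itself. The product is a five-membered ring that holds one nitrogen and carries a methyl group and the nitrophenyl group. The step drawn here, read from left to right, is a 1,5-electrocyclisation of a C-vinyl nitrile ylide.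

How high is the saddle point between these two structures? How far does that height move from one kind of energy to the next, and how far from one level of theory to the next? Where does the step end?

Take the bare electronic energy as the starting point. Energies are given in electronic energy at ωB97M-V/def2-TZVP//B3LYP-D3(BJ)/def2-SVP in the gas phase and a barrier is counted from the reactant at its lowest located minimum, unless something else is named. On that footing, the calculation places the ring closure at a 9.6 kcal/mol barrier at ωB97M-V/def2-TZVP//B3LYP-D3(BJ)/def2-SVP in the gas phase, in electronic energy, above the reactant at its lowest located minimum.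

Zero-point energy is the energy of vibration that a molecule retains in its lowest vibrational state. With this term, the ring closure has a 9.0 kcal/mol barrier at ωB97M-V/def2-TZVP//B3LYP-D3(BJ)/def2-SVP in the gas phase, in electronic energy with zero-point energy, above the reactant at its lowest located minimum. At B3LYP-D3(BJ)/def2-SVP in the gas phase, electronic energy with zero-point energy in place of electronic energy moves the barrier, counted from the reactant at its lowest located minimum, by 0.6 kcal/mol: the two values count as about the same.

Enthalpy is the next kind, and the step then has an 8.5 kcal/mol barrier at ωB97M-V/def2-TZVP//B3LYP-D3(BJ)/def2-SVP in the gas phase, in enthalpy, above the reactant at its lowest located minimum. At B3LYP-D3(BJ)/def2-SVP in the gas phase, enthalpy in place of electronic energy lowers the barrier, counted from the reactant at its lowest located minimum, by 1.1 kcal/mol.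

Free energy comes next, with a 9.8 kcal/mol barrier at ωB97M-V/def2-TZVP//B3LYP-D3(BJ)/def2-SVP in the gas phase, in free energy (harmonic, 1 atm), above the reactant at its lowest located minimum. The treatment of low modes gives a 9.7 kcal/mol barrier at ωB97M-V/def2-TZVP//B3LYP-D3(BJ)/def2-SVP in the gas phase, in free energy (low modes after Grimme, 1 atm), above the reactant at its lowest located minimum. The standard state is the remaining choice, and it gives a 9.8 kcal/mol barrier at ωB97M-V/def2-TZVP//B3LYP-D3(BJ)/def2-SVP in the gas phase, in free energy (harmonic, 1 M), above the reactant at its lowest located minimum and a 9.7 kcal/mol barrier at ωB97M-V/def2-TZVP//B3LYP-D3(BJ)/def2-SVP in the gas phase, in free energy (low modes after Grimme, 1 M), above the reactant at its lowest located minimum.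

Now the level of theory, with the structures left as they are. Keeping the structures of the saddle point and of the minima on both sides as B3LYP-D3(BJ)/def2-SVP gave them, the barrier in electronic energy above the reactant at its lowest located minimum in the gas phase is 11.8 kcal/mol at B3LYP-D3(BJ)/def2-SVP, 11.4 kcal/mol at B3LYP-D3(BJ)/def2-TZVP, 11.1 kcal/mol at PBE0-D3(BJ)/def2-SVP and 9.6 kcal/mol at ωB97M-V/def2-TZVP. A change of basis set comes first, and in electronic energy in the gas phase, the change from B3LYP-D3(BJ)/def2-SVP to B3LYP-D3(BJ)/def2-TZVP//B3LYP-D3(BJ)/def2-SVP moves the barrier, counted from the reactant at its lowest located minimum, by 0.4 kcal/mol: the two values count as about the same. A change of functional comes next, and in electronic energy in the gas phase, the change from B3LYP-D3(BJ)/def2-SVP to PBE0-D3(BJ)/def2-SVP//B3LYP-D3(BJ)/def2-SVP moves the barrier, counted from the reactant at its lowest located minimum, by 0.7 kcal/mol: the two values count as about the same.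

The path ends at the ring `CC1=CCC(c2cccc([N+](=O)[O-])c2)=N1`. The step shows a -46.7 kcal/mol reaction energy at B3LYP-D3(BJ)/def2-SVP in the gas phase, in electronic energy, between the minima at the two ends of the path. The calculation finds a -54.3 kcal/mol reaction energy at ωB97M-V/def2-TZVP//B3LYP-D3(BJ)/def2-SVP in the gas phase, in electronic energy, between the minima at the two ends of the path.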